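`O=[N+]([O-])c1ccc(/[CH:9]=[CH:7]/[CH2:1][O:2][CH:3]=[CH2:5])cc1`

Notes for later, on what "the barrier" means for one saddle point. Start with the ring: C5, C3, O2, C1, C7 and C9 make a chain of six atoms in the reactant, and bonding its two ends closes a ring of six. The bond in the middle of that chain is O2-C1. The step as drawn: `O=[N+]([O-])c1ccc(/[CH:9]=[CH:7]/[CH2:1][O:2][CH:3]=[CH2:5])cc1>>O=[N+]([O-])c1ccc([C@H:9]([CH2:5][CH:3]=[O:2])[CH:7]=[CH2:1])cc1`. As drawn, from left to right, this step is a Claisen-type [3,3]-sigmatropic rearrangement of an allyl vinyl or allyl aryl ether, sulfide or amine.

Reading the drawing left to right, C5-C9 forms and O2-C1 breaks. C3-O2 rises to a double bond, so C3 and O2 end as the aldehyde group of the product. C1-C7 rises to a double bond, which leaves a vinyl group on C9. C5-C3 drops to a single bond, and C7-C9 drops to a single bond too. The benzene ring with its nitro group stays attached to C9, and none of its bonds changes as drawn. At the saddle point the six reacting atoms lie in a chair.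

Open questions for this one saddle point. How high is it? Counted from where? And how far does the number move between levels on the same geometries?

For the bookkeeping: unless something else is named, an energy here is an electronic energy at ωB97M-V/def2-TZVP on geometries from B3LYP-D3(BJ)/def2-SVP in the gas phase and a barrier is counted from the reactant at its lowest located minimum. The step faces a barrier of 34.2 kcal/mol in electronic energy above the reactant at its lowest located minimum at ωB97M-V/def2-TZVP//B3LYP-D3(BJ)/def2-SVP in the gas phase.

Now the zero. Only one molecule reacts here. The same saddle point also stands at a barrier of 32.0 kcal/mol in electronic energy above the minimum at the reactant end of the path at ωB97M-V/def2-TZVP//B3LYP-D3(BJ)/def2-SVP in the gas phase.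

Next, the level, with the structures held fixed. In the calculation, the barrier in electronic energy above the reactant at its lowest located minimum in the gas phase, always with the saddle point and the minima on both sides as optimised at B3LYP-D3(BJ)/def2-SVP, comes to 29.0 kcal/mol at B3LYP-D3(BJ)/def2-SVP, 32.4 kcal/mol at PBE0-D3(BJ)/def2-SVP, 34.4 kcal/mol at ωB97X-D/def2-TZVP and 34.2 kcal/mol at ωB97M-V/def2-TZVP. Taking the level of the geometries as the reference, going from B3LYP-D3(BJ)/def2-SVP to PBE0-D3(BJ)/def2-SVP//B3LYP-D3(BJ)/def2-SVP, in electronic energy in the gas phase, raises the barrier, counted from the reactant at its lowest located minimum, by 3.4 kcal/mol. With that same reference, going from B3LYP-D3(BJ)/def2-SVP to ωB97X-D/def2-TZVP//B3LYP-D3(BJ)/def2-SVP, in electronic energy in the gas phase, raises the barrier, counted from the reactant at its lowest located minimum, by 5.4 kcal/mol.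

Where does the step lead? The step has a reaction energy that comes to -11.6 kcal/mol in electronic energy between the minima at the two ends of the path at B3LYP-D3(BJ)/def2-SVP in the gas phase. It also shows a reaction energy that comes to -14.3 kcal/mol in electronic energy between the minima at the two ends of the path at ωB97M-V/def2-TZVP//B3LYP-D3(BJ)/def2-SVP in the gas phase.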